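Question: in the rearrangement `CC(C)[C:6]([S:5][CH2:2][CH:7]=[CH2:4])=[CH2:1]>>CC(C)[C:6](=[S:5])[CH2:1][CH2:4][CH:7]=[CH2:2]`, is it the sulfur atom of the allyl vinyl sulfide whose charge changes most toward negative on the way to the transition state?

Answer. The reactant `CC(C)[C:6]([S:5][CH2:2][CH:7]=[CH2:4])=[CH2:1]` is a sulfide whose sulfur joins an allyl group to a vinyl carbon that bears an isopropyl group. The product `CC(C)[C:6](=[S:5])[CH2:1][CH2:4][CH:7]=[CH2:2]` is a thioketone with a butenyl chain. C1-C4 forms and S5-C2 breaks; the reacting atoms make a ring of six atoms at the transition state, a boat.

In e, and in the order reactant end of the path, transition state, product end, the labelled atoms bear these IAO charges, at B3LYP-D3(BJ)/def2-SVP: C1 -0.34, -0.27, -0.25; C6 -0.08, -0.07, -0.01; S5 0.13, -0.08, -0.10; C2 -0.32, -0.24, -0.30; C7 -0.12, -0.14, -0.13; C4 -0.29, -0.24, -0.23. S5 is the sulfur between the allyl methylene group and the vinyl carbon, and the calculation finds that the largest shift toward negative charge among the labelled atoms on the way to the transition state is S5's: 0.21 e.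

Bond by bond, the Wiberg order (IAO basis, at B3LYP-D3(BJ)/def2-SVP) at the reactant end of the path, the transition state, the product end: C1-C4 0.00, 0.40, 0.99; S5-C2 0.98, 0.40, 0.01; C6-S5 1.05, 1.40, 1.85; C2-C7 1.04, 1.49, 1.97; C1-C6 1.88, 1.48, 1.03; C7-C4 1.96, 1.44, 1.03. S5-C2 is the bond from sulfur to the allyl methylene group, and C1-C4 joins the terminal methylene carbon of the vinyl group to the terminal carbon of the allyl group; among the bonds that form or break the one furthest along at the transition state is S5-C2, which breaks, at 60% of its change in bond order; the one least far along is C1-C4, which forms, at 40%. Over the bonds that form or break (C1-C4 and S5-C2), and not over those that only change their order, the synchronicity at the transition state comes to 0.80; at 1 all of them would have gone through the same share of their change in bond order. C1-C4 makes up 74% of the stretching of the two forming and breaking bonds in the transition state's imaginary mode (391i cm-1): the largest share. Reactant end of the path, transition state, product end: in that order, the sum of the Wiberg orders of the changing bonds that end at one atom: S5 (S5-C2 and C6-S5): 2.03, 1.80, 1.86, the transition state's neither the lowest nor the highest of the three by as much as 0.10.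

For the passage of the sulfide through the ring of six reacting atoms to the thioketone, the computed result is a barrier in electronic energy above the reactant at its lowest located minimum at ωB97M-V/def2-TZVP//B3LYP-D3(BJ)/def2-SVP in the gas phase that comes to 31.6 kcal/mol.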